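`CC1N[C:5](C)(O)[C:2]1(O)[OH:3]`

The bonds to be made and broken among C5, C2, O3 and H3 are read from the reaction `CC1N[C:5](C)(O)[C:2]1(O)[OH:3]>>CC(N[CH:5](C)O)[C:2](O)=[O:3]`. This step is classed by the bonds that change in it: a carbon-hydrogen bond forms, a carbon-carbon bond breaks, a hydrogen-oxygen bond breaks and a carbon-oxygen single bond becomes a double bond; the other members are steps that start from one molecule, taken from two public data sets and computed anew, that share this pattern. The class takes in which changing bonds share an atom and leaves out all else in a structure; in size the members go up to 10 non-hydrogen atoms. The reactant is a saturated four-membered ring of three carbons and one nitrogen. C5 is bonded to the ring nitrogen and to C2, and it carries a methyl group and a hydroxyl group. C2, its neighbour in the ring, carries two hydroxyl groups, one of them made up of O3 and H3. The fourth ring member is a carbon with a methyl group and one hydrogen, bonded to C2 and to the nitrogen. C5-C2 is the ring bond that breaks, and O3-H3, on C2, breaks in the same step. C5-H3 forms at the carbon that has lost C2, and C2-O3 rises to a double bond. At the saddle point C5, C2, O3 and H3 form a ring of four atoms. The product is an open chain: C2 is now the carbon of a carboxylic acid group with O3 as its carbonyl oxygen, and C5 bears the former H3 in place of its bond to C2. Both barriers count from the minimum at the reactant end of the path, at B3LYP-D3(BJ)/def2-SVP in the gas phase, with geometries and harmonic frequencies of that level; in this class one molecule passes through the saddle point. Vibrations keep half a quantum each even at absolute zero: the zero-point energy; its change on the way to the saddle point goes into the barrier. For this step the calculation gives 67.2 kcal/mol in electronic energy and 63.4 kcal/mol with zero-point energy: its correction is -3.8 kcal/mol. Counted over 191 of the class's steps, the correction has a median of -4.9 kcal/mol; the middle four fifths reach from -5.7 kcal/mol to -3.9 kcal/mol; the step told here lies over that range. The rule to carry over: electronic barrier less 4.9 kcal/mol gives the barrier with zero-point energy, within 1.0 kcal/mol for at least four in five counted steps. Tried on this step: 67.2 kcal/mol with 4.9 kcal/mol taken off comes to 62.3 kcal/mol; the calculation gives 63.4 kcal/mol: 1.1 kcal/mol off, outside the margin.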